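`CCC[C:9]#[C:6][C@H:2](C)[O:5][CH:1]=[CH2:3]`

I look at the groups first. C2 holds a methyl group and one hydrogen, and it stands between O5 and the alkyne carbon C6. C9, the far end of the triple bond, carries a propyl chain. O5 also holds a vinyl group, with C1 next to the oxygen and C3 as the methylene end. The step as drawn is `CCC[C:9]#[C:6][C@H:2](C)[O:5][CH:1]=[CH2:3]>>CCC[C:9]([CH2:3][CH:1]=[O:5])=[C:6]=[CH:2]C`.

Now I read the changes off the two sides. C3-C9 forms. O5-C2 breaks. C1-O5 rises to a double bond, and C3-C1 drops to a single bond. C2-C6 rises to a double bond. C6 ends as the middle carbon of an allene, between C2 and C9. The ring at the transition state has six atoms: C3, C1, O5, C2, C6 and C9.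

As drawn, from left to right, this step is a propargyl Claisen-type [3,3]-sigmatropic rearrangement to an allene.

In the computed transition state, the group on the carbon losing its bond to oxygen is pseudo-equatorial: seen along the breaking bond, it lies farther than that carbon's hydrogen from the carbon beyond the oxygen; the pseudo-axial arrangement was not computed, so this barrier is that of the pseudo-equatorial arrangement alone and is not shown to be the reaction's lowest.

What would the structures alone lead one to expect? The forecaster reasoned that the shift needed nothing charged or radical, and that one cyclic transition state would carry it. The forecaster expected C9 and C6 to bend for C3 to reach C9, and that bending should push the barrier up. The forecaster argued that the methyl group on C2 should weaken the breaking carbon-oxygen bond, which should pull the barrier back down. The propyl group on C9 was thought to be a mild penalty at the forming bond. The forecaster concluded that the barrier would lie a bit above the plain allyl case. The forecaster reasoned that turning the vinyl ether into an aldehyde should be strongly favourable, and that building the allene from the alkyne should cost a little. It concluded that the step should be clearly exothermic.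

Now I need energies, so I fix the terms.

What follows is electronic energy at ωB97M-V/def2-TZVP on geometries from B3LYP-D3(BJ)/def2-SVP in the gas phase wherever nothing else is named, with each barrier counted from the reactant at its lowest located minimum.

How high is the saddle point? The calculation gives a barrier in electronic energy above the reactant at its lowest located minimum at ωB97M-V/def2-TZVP//B3LYP-D3(BJ)/def2-SVP in the gas phase that comes to 33.2 kcal/mol.

The blind forecast of 30.0 kcal/mol for the barrier in electronic energy above the reactant at its lowest located minimum at ωB97M-V/def2-TZVP//B3LYP-D3(BJ)/def2-SVP in the gas phase lies 3.2 kcal/mol under the calculated value.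

From where else can I count? The path has a minimum of its own at its reactant end. Counted that way, the step has a barrier in electronic energy above the minimum at the reactant end of the path at ωB97M-V/def2-TZVP//B3LYP-D3(BJ)/def2-SVP in the gas phase that comes to 31.2 kcal/mol.

Next I hold the structures still and change only the method.

With the saddle point and the minima on both sides kept as optimised at B3LYP-D3(BJ)/def2-SVP, the barrier in electronic energy above the reactant at its lowest located minimum in the gas phase comes to 28.0 kcal/mol at B3LYP-D3(BJ)/def2-SVP, 33.9 kcal/mol at M06-2X/6-311+G(d,p), 34.4 kcal/mol at M06-2X/6-31G(d), 34.8 kcal/mol at M06-2X/def2-TZVP and 33.2 kcal/mol at ωB97M-V/def2-TZVP.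

I set these against the geometry's own level, one pair at a time. The first pair: going from B3LYP-D3(BJ)/def2-SVP to M06-2X/6-31G(d)//B3LYP-D3(BJ)/def2-SVP, in electronic energy in the gas phase, raises the barrier, counted from the reactant at its lowest located minimum, by 6.4 kcal/mol. The second pair: going from B3LYP-D3(BJ)/def2-SVP to M06-2X/6-311+G(d,p)//B3LYP-D3(BJ)/def2-SVP, in electronic energy in the gas phase, raises the barrier, counted from the reactant at its lowest located minimum, by 5.9 kcal/mol. The third pair: going from B3LYP-D3(BJ)/def2-SVP to M06-2X/def2-TZVP//B3LYP-D3(BJ)/def2-SVP, in electronic energy in the gas phase, raises the barrier, counted from the reactant at its lowest located minimum, by 6.8 kcal/mol.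

That settles the climb. I move on to where the step leads.

The path ends with a reaction energy of -18.2 kcal/mol in electronic energy between the minima at the two ends of the path at ωB97M-V/def2-TZVP//B3LYP-D3(BJ)/def2-SVP in the gas phase.

The geometry's own level gives a reaction energy of -19.9 kcal/mol in electronic energy between the minima at the two ends of the path at B3LYP-D3(BJ)/def2-SVP in the gas phase.

The relaxed molecules give a reaction energy of -17.0 kcal/mol in electronic energy between the separate, relaxed molecules of the two sides at ωB97M-V/def2-TZVP//B3LYP-D3(BJ)/def2-SVP in the gas phase.

The blind forecast of -20.0 kcal/mol for the reaction energy in electronic energy between the separate, relaxed molecules of the two sides at ωB97M-V/def2-TZVP//B3LYP-D3(BJ)/def2-SVP in the gas phase lies 3.0 kcal/mol under the calculated value.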